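Here is the step as drawn: `[N-:9]=[N+:5]=[O:3].CCC[C:4]#[C:7]C>>CCC[c:4]1[o:3][n:5][n:9][c:7]1C`. What sits at the reacting atoms? On the alkyne, C4 carries a propyl chain and C7 a methyl group, and these two carbons are the ends of the triple bond. On the other molecule, O3 and N9 are the ends of a chain of three atoms, each bonded to N5 alone. The step drawn here, read from left to right, is a 1,3-dipolar cycloaddition of nitrous oxide to an alkyne.

What are you looking at on each side? On the left stand nitrous oxide, `[N-:9]=[N+:5]=[O:3]`, with a formal negative charge on N9 and a formal positive charge on N5, and the alkyne, `CCC[C:4]#[C:7]C`. On the right stands one molecule, `CCC[c:4]1[o:3][n:5][n:9][c:7]1C`, a ring of five atoms in the sequence O3, N5, N9, C7, C4. Which bonds are new? O3-C4 forms and N9-C7 forms. Which are gone? None breaks as drawn. C4-C7, a triple bond on the left, is a ring bond on the right.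

The two levels differ in how the energy is computed, not in the structures: the geometries are those of B3LYP-D3(BJ)/def2-SVP; all energies are electronic energies in the gas phase; each reaction energy is taken between the separate, relaxed molecules of the two sides. At B3LYP-D3(BJ)/def2-SVP this step's reaction energy is -45.1 kcal/mol; at B3LYP-D3(BJ)/def2-TZVP it is -39.7 kcal/mol: a shift of +5.4 kcal/mol. Among the 56 steps counted for this class, the shift has its median at +5.8 kcal/mol; +5.3 kcal/mol to +6.7 kcal/mol holds eight of ten; among those counted, this step lies inside that span. With a further step of this class in hand, its reaction energy at B3LYP-D3(BJ)/def2-SVP plus 5.8 kcal/mol stands for the one at B3LYP-D3(BJ)/def2-TZVP; 0.9 kcal/mol is the margin, as far as that span reaches from the median; the margin tells how well the one level can stand in for the other in this class, not how accurate either is. Applied to this step, the rule turns -45.1 kcal/mol into -39.3 kcal/mol (plus 5.8 kcal/mol); the calculation at B3LYP-D3(BJ)/def2-TZVP has -39.7 kcal/mol; the two values lie 0.4 kcal/mol apart, inside the margin.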